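Here is the problem as it is set. One molecule splits into three: `[H]/N=[C:4](/[O:7][CH:1](C)[OH:2])[CH:8]=C>>C[CH:1]=[O:2].N=[C:4]=[O:7].C=[CH2:8]`. How high is the barrier above the reactant, and what is the reaction energy?

The RGD1 data set gives the saddle point and the energies: electronic energies at B3LYP-D3/TZVP in the gas phase, each side as the set optimised it, each molecule on its own. Ours, on the set's geometries, are the bond orders (Wiberg, IAO basis) and the IAO charges, at B3LYP-D3(BJ)/def2-SVP. The set assigned the saddle point to this reaction with a trained classifier, and it reports no path followed from it at a DFT level.

Now the solution, and you begin with the structures. In the reactant `[H]/N=[C:4](\[CH:8]=C)[O:7][CH:1](C)[OH:2]`, C4 carries the imino nitrogen, the vinyl carbon C8 and the oxygen O7. O7 bridges to C1, and C1 bears a methyl group and the hydroxyl oxygen O2 with its hydrogen H2. Which bonds change? C8-H2 forms, while O2-H2, C1-O7 and C4-C8 each break. C1-O2 rises to a double bond, and C4-O7 rises to a double bond as well. Count the reacting atoms and you find a ring of six.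

What would you expect from the structures alone? The forecaster reasoned that the vinyl carbon is a weak base, so the hydrogen transfer should be the least advanced change. It expected C1-O7 to be strongly stretched, and it expected the new bond to hydrogen to be still long. The forecaster thought that breaking three single bonds in one step should cost much, though it expected the three stable products to ease that cost.

How does the saddle point look? The calculation gives C8-H2 at 1.30 Å and O2-H2 at 1.30 Å and C1-O7 at 2.13 Å and C4-C8 at 1.72 Å at the transition state. On the new bond to hydrogen: the forecast of 1.45 Å for C8-H2 was 0.15 Å too long, which counts as a hit. On the bridging carbon-oxygen bond: the forecast of 1.95 Å for C1-O7 was 0.18 Å too short. On how far the bonds have come: C1-O7 is further along than C8-H2 at the transition state, and C1-O7 is further along than C4-C8 at the transition state. Where does that place the saddle point? This is a central transition state.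

How high is the climb? The calculation gives a 66.0 kcal/mol barrier above the reactant. On the barrier: the blind forecast of 42.0 kcal/mol for the barrier was 24.0 kcal/mol too low. For the three products the calculation gives a reaction energy that comes to 15.2 kcal/mol. For the way back it gives a 50.8 kcal/mol reverse barrier above the separate products.

The answer: a barrier of 66.0 kcal/mol above the reactant at B3LYP-D3/TZVP; a reaction energy of 15.2 kcal/mol at B3LYP-D3/TZVP.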